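`CC(=O)[C:6]#[N+:9][O-:1].CC[C:7](C)=[S:5]`

What does it take to make C6-S5 and O1-C7 in `CC(=O)[C:6]#[N+:9][O-:1].CC[C:7](C)=[S:5]>>CC[C@:7]1(C)[O:1][N:9]=[C:6](C(C)=O)[S:5]1`, and what becomes of the multiple bonds at the reacting atoms?

As drawn, from left to right, this step is a 1,3-dipolar cycloaddition of a nitrile oxide to a thiocarbonyl group.

C6-S5 and O1-C7 are the two new bonds on the product side, and no bond is drawn as lost outright. The molecule on the left, `CC(=O)[C:6]#[N+:9][O-:1]`, is an acetyl nitrile oxide: C6 carries the acetyl group and is triply bonded to N9, N9 bears a formal positive charge, and O1, bound to N9, bears a formal negative charge. Its partner, `CC[C:7](C)=[S:5]`, is a thioketone: C7 carries a methyl group and an ethyl group and is double-bonded to S5. The product, `CC[C@:7]1(C)[O:1][N:9]=[C:6](C(C)=O)[S:5]1`, is an uncharged five-membered ring made up of O1, N9, C6, S5 and C7. In that ring, C6-N9 is drawn as a double bond, where the nitrile oxide has a triple bond. S5-C7 drops to a single bond. The formal charges on N9 and O1 are gone from the product. C7 now carries O1, S5, the methyl group and the ethyl group, four different substituents, and the drawing gives this centre one definite configuration.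

The comparison is of electronic energies in the gas phase; the two levels differ in how the energy is computed, not in the structures: the geometries are those of B3LYP-D3(BJ)/def2-SVP; a reaction energy is the difference between the separate, relaxed molecules of the two sides. From B3LYP-D3(BJ)/def2-SVP to B3LYP-D3(BJ)/def2-TZVP this step's reaction energy goes from -45.1 kcal/mol to -41.8 kcal/mol: the reaction energy shifts by +3.3 kcal/mol. Over 71 counted steps of this class, the same change of level shifts the reaction energy by +2.3 kcal/mol in the median, by +1.0 kcal/mol to +3.2 kcal/mol in eight of ten; this step, one of those counted, lies over that span. With a further step of this class in hand, add 2.3 kcal/mol to its reaction energy at B3LYP-D3(BJ)/def2-SVP to estimate the one at B3LYP-D3(BJ)/def2-TZVP, usually to within 1.3 kcal/mol, that span's farthest reach from its median; the margin tells how well the one level can stand in for the other in this class, not how accurate either is. Applied to this step, the rule turns -45.1 kcal/mol into -42.8 kcal/mol (plus 2.3 kcal/mol); at B3LYP-D3(BJ)/def2-TZVP the calculation gives -41.8 kcal/mol; the two values lie 1.0 kcal/mol apart, inside the margin; since the margin is the span's longer side, a step beyond the end nearer the median can still lie inside it.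

How often such an estimate holds was counted on some computed cases of the class; for further cases it may hold less often.

B3LYP-D3(BJ)/def2-TZVP puts this step's reaction energy too high: on the same geometries ωB97M-V/def2-TZVP gives -51.9 kcal/mol.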